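Look at the drawn structures with me before any energy comes up. The reactant is `C=[C:2]1O[CH:6]=[C:8](C)[O:9]1`, a ring of five atoms. C2 carries a methylene group outside the ring through a double bond and is bonded to two ring oxygens, one of them O9. C8 carries a methyl group and is bonded to O9. C6 carries a hydrogen and is bonded to the other ring oxygen. The product is `C=[C:2]1O[CH:6]1[C:8](C)=[O:9]`, where C2, C6 and that other oxygen make a ring of three atoms, and C8 hangs outside it with its methyl group and O9.

Which bonds must change? C2-O9 breaks. C2-C6 forms. C8-O9 rises to a double bond. C8-C6 drops to a single bond. You can see that C2, O9, C8 and C6 are the atoms that take part.

What would one expect from the drawings alone? The forecaster reasoned that the five-membered ring is a comfortable place to start and that the small ring of the product is much less so. It expected the step to cost energy overall, so the transition state should look like the product. The forecaster thought that C2-O9 should be the easier bond to stretch, helped by the remaining oxygen on C2. It reasoned that C6 would turn nucleophilic only once O9 had pulled away, so breaking should run ahead of making. The forecaster pictured a stretching phase and then a ring closure, that is, two stages through one transition state. For the barrier it expected a demanding value.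

Now walk along the path with me. Two conventions are needed: energies are given in electronic energy at B3LYP-D3(BJ)/def2-SVP in the gas phase, unless something else is named, and a barrier is counted from the minimum at the reactant end of the path, and charges are IAO charges and bond orders are Wiberg bond orders in the IAO basis.

Where do the atoms stand near the start of the stretch? Watch the distance between the two carbons and the bond to oxygen: at 2% of the stretch of the path in which the bonds change the electronic energy at B3LYP-D3(BJ)/def2-SVP in the gas phase is 18.0 kcal/mol above the minimum at the reactant end of the path, with C2-C6 at 2.14 Å (bond order 0.01), C2-O9 at 1.51 Å (0.92).

Next, look at the same two contacts in the middle of the stretch. There, at 50% of that stretch the energy is 61.7 kcal/mol, with C2-C6 at 2.07 Å (bond order 0.11), C2-O9 at 2.13 Å (0.40).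

Which bond reaches its midpoint where? In the calculation, C2-O9 is half changed at 37% of the stretch of the path in which the bonds change, and C2-C6 is half changed at 73% of that stretch. As to the sequence, the blind forecast that C2-O9 would change before C2-C6 along the path holds: along the path C2-O9 changes before C2-C6.

And where is the top of the path? The calculation finds that the transition state lies at 70% of the stretch of the path in which the bonds change. The blind forecast that the transition state would be late holds: judged by how far the bond changes have come, the transition state is late.

How many phases does the profile have? On the shape of the path, the forecast that the path would run in two stages does not hold: the path has a single stage.

How high is the top? The path's own summit corresponds to a barrier of 70.8 kcal/mol in electronic energy above the minimum at the reactant end of the path at B3LYP-D3(BJ)/def2-SVP in the gas phase. The second level, applied to the same geometries, yields a barrier of 72.0 kcal/mol in electronic energy above the minimum at the reactant end of the path at ωB97M-V/def2-TZVP//B3LYP-D3(BJ)/def2-SVP in the gas phase. For the height, then, the blind forecast of 38.0 kcal/mol for the barrier in electronic energy above the minimum at the reactant end of the path at B3LYP-D3(BJ)/def2-SVP in the gas phase came out 32.8 kcal/mol too low.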